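`CC(=O)/[CH:8]=[N+:6](\C)[CH2-:7].C[Se][CH:5]=[CH2:3]>>C[Se][C@@H:5]1[CH2:7][N:6](C)[C@H:8](C(C)=O)[CH2:3]1`

`CC(=O)/[CH:8]=[N+:6](\C)[CH2-:7].C[CH:5]=[CH2:3]>>CC(=O)[C@@H:8]1[N:6](C)[CH2:7][C@H:5](C)[CH2:3]1`

As drawn, from left to right, either reaction is a 1,3-dipolar cycloaddition of an azomethine ylide to an alkene.

Both reactions use the same dipole, an azomethine ylide with a methylene carbanion end at C7 and an iminium carbon at C8. Between them sits N6, which carries a methyl group and the positive charge. C8 holds one hydrogen and an acetyl group. The partner in each case is an alkene with a bare methylene end, C3, and a substituted carbon, C5. Two bonds form: C8-C3 and C7-C5. The alkene bond C3-C5 drops to a single bond. No bond breaks outright, and no atom leaves either molecule. N6 ends up neutral, with three single bonds.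

The one change is the group on C5. In the methylseleno member, C5 carries a selenium atom with a methyl group on it. In the methyl member, C5 carries a plain methyl group, and the alkene is propene. In both members the group sits directly on a reacting atom, the one that gains the new bond to C7.

Each product is a five-membered ring, a pyrrolidine. The ring runs through C3, C5, C7, N6 and C8. The acetyl group stays on C8, the methyl group stays on N6, and the varied group stays on C5.

The barriers are given in electronic energy, in the gas phase; for either member a barrier is the height above the separated molecules; both levels use one set of geometries, optimised at B3LYP-D3(BJ)/def2-SVP; a gap is called only where it is larger than 1.0 kcal/mol.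

At M06-2X/def2-TZVP the barrier is 3.7 kcal/mol for the methylseleno member and 6.0 kcal/mol for the methyl member: the two lie 2.3 kcal/mol apart, and the methylseleno member has the lower barrier.

The methylseleno member comes to a barrier of 2.9 kcal/mol at ωB97M-V/def2-TZVP, the methyl member to one of 5.8 kcal/mol; the gap is 2.9 kcal/mol, and the lower barrier is the methylseleno member's.

The change from M06-2X/def2-TZVP to ωB97M-V/def2-TZVP moves the methylseleno member's barrier by -0.8 kcal/mol and the methyl member's by -0.2 kcal/mol; the gap between the two, counted as the methyl member's barrier less the methylseleno member's, changes from +2.3 kcal/mol to +2.9 kcal/mol, by 0.6 kcal/mol.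

Taking the counted pairs of the class together, 128 pairs of 141 reactions, a gap moves by 0.2 kcal/mol in the median where a barrier moves by 0.2 kcal/mol (sizes alone), and by 0.4 kcal/mol or less in eight pairs of ten; where the gap is called at M06-2X/def2-TZVP, in 89 pairs, the order holds at ωB97M-V/def2-TZVP in 85, turns in none and is too close to call in 4; this pair is one of those counted.

With a further pair of the class in view, the gap at ωB97M-V/def2-TZVP is usually found within 0.4 kcal/mol of the gap at M06-2X/def2-TZVP; a single barrier moves no further here than a gap: 0.2 kcal/mol in the median against 0.2 kcal/mol; what is counted is what the change of level does to a pair's gap, not the error of either level.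

This pair's own move of the gap, 0.6 kcal/mol, lies beyond the 0.4 kcal/mol that covers eight cases of ten; the pair's order holds: the methylseleno member has the lower barrier at M06-2X/def2-TZVP and at ωB97M-V/def2-TZVP.

How often such an estimate holds was counted on some computed cases of the class; for further cases it may hold less often.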